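Student: How high is the barrier of this step, and how far does that number differ from one level of theory to another?

Tutor: Start with the drawing, `FC(F)[CH2:9][OH:4].C/[N:7]=[CH:3]/c1ccc(F)cc1>>FC(F)[CH:9]=[O:4].C[NH:7][CH2:3]c1ccc(F)cc1`. On the alcohol side, C9 carries O4, H9, a second hydrogen and a difluoromethyl group, and O4 carries H4. On the imine side, C3 is double-bonded to N7; C3 also bears a benzene ring with a fluorine on it, and N7 bears a methyl group. As drawn, from left to right, this step is an uncatalysed transfer of two hydrogens from an alcohol to an imine.

Now follow the two named hydrogens. H9 moves from C9 to C3, and H4 moves from O4 to N7. So two bonds break, H9-C9 and O4-H4, and two form, H9-C3 and H4-N7. On the drawn product side, C9-O4 rises to a double bond and C3-N7 drops to a single bond.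

The saddle point and the minima on both sides were optimised at B3LYP-D3(BJ)/def2-SVP in gas phase; each other level here is a single point on those geometries. Two questions are open. How high does the saddle point stand above the separated molecules? And how far does that number differ from level to level? What follows is electronic energy at B3LYP-D3(BJ)/def2-SVP in the gas phase, with each barrier counted from the separated molecules, wherever nothing else is named.

Take the shifts in turn. For a change of basis set on the same functional, set against B3LYP-D3(BJ)/def2-SVP, B3LYP-D3(BJ)/def2-TZVP//B3LYP-D3(BJ)/def2-SVP raises the barrier, counted from the separated molecules, by 5.7 kcal/mol; both barriers are in electronic energy in the gas phase. For a change of both functional and basis set, set against B3LYP-D3(BJ)/def2-SVP, M06-2X/6-31G(d)//B3LYP-D3(BJ)/def2-SVP raises the barrier, counted from the separated molecules, by 8.6 kcal/mol; both barriers are in electronic energy in the gas phase.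

Now to the barriers themselves. In the calculation, the barrier in electronic energy above the separated molecules in the gas phase, always with the saddle point and the minima on both sides as optimised at B3LYP-D3(BJ)/def2-SVP, comes to 18.7 kcal/mol at B3LYP-D3(BJ)/def2-SVP, 24.4 kcal/mol at B3LYP-D3(BJ)/def2-TZVP and 27.3 kcal/mol at M06-2X/6-31G(d).

What about the two sides of the reaction, with the aldehyde `O=CC(F)F` and the amine `CNCc1ccc(F)cc1` set against the starting molecules? The step comes with a 7.2 kcal/mol reaction energy between the separate, relaxed molecules of the two sides, in electronic energy at B3LYP-D3(BJ)/def2-SVP in the gas phase. The next level in our order shows an 8.3 kcal/mol reaction energy between the separate, relaxed molecules of the two sides, in electronic energy at B3LYP-D3(BJ)/def2-TZVP//B3LYP-D3(BJ)/def2-SVP in the gas phase. For the third level the calculation has a 7.1 kcal/mol reaction energy between the separate, relaxed molecules of the two sides, in electronic energy at M06-2X/6-31G(d)//B3LYP-D3(BJ)/def2-SVP in the gas phase.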